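Two bonds call for attention in `c12/C(C(Nc1cccc2)=O)=C1/S[C@H](NC1=O)N(c1c[c:5]c(cc1)OC[CH:8]=[CH2:4])C>>O=C1/C(=C2/C(N[C@H](N(c3ccc4[c:5](c3)[C@@H:8]([CH2:4])CO4)C)S2)=O)c2c(N1)cccc2`: C8-C5 and C4-C8. C8-C5 forms, and it is the one new bond as drawn; no bond is drawn as breaking. C4-C8 is a double bond in the reactant and falls to a single bond in the product. Read left to right, the step is a five-membered ring closure by an aryl radical onto an allyl group.

What sits at the reacting atoms? C5 is a ring carbon that carries the open valence in the reactant, and one of its neighbours in the ring bears the ether oxygen. C8 is the inner carbon of the allyl group, joined to the methylene group on that oxygen, and C4 is the terminal methylene carbon. In the product the open valence stands on C4.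

A sceptic needs two things at the saddle point. How close have C8 and C5 come, and what has become of the double bond between C4 and C8? The transition state has C8-C5 of length 2.30 Å at the saddle, beside C4-C8 of length 1.34 Å in the transition structure. Those lengths mean little alone, and what they need is a yardstick from the two drawn structures. What are the lengths there? The drawn double bond appears as C4-C8 at 1.32 Å at the reactant end of the path. The drawn single bond appears as C4-C8 at 1.48 Å at the product end, beside a C8-C5 distance of 1.52 Å at the path's product end.

How high is the climb to that saddle point? For the energies, the measure is gas-phase electronic energy, from the reactant-side minimum. Energies and coordinates were produced by the neural network potential OrbMol v2. The calculation puts the step at a barrier of 3.1 kcal/mol. And where does the step finish? The balance of the step is a reaction energy that comes to -34.1 kcal/mol from start to end of the path. A single initial conformer stands behind the barrier. The potential aims to copy ωB97M-V/def2-TZVPD.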